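Methyl member: `C[C:1](C)=[CH2:8].C[C:5](=[O:4])[O:10][OH:6]>>C[C:1]1(C)[CH2:8][O:6]1.C[C:5]([OH:4])=[O:10]`. Nitro member: `C[C:1]([N+](=O)[O-])=[CH2:8].C[C:5](=[O:4])[O:10][OH:6]>>C[C@:1]1([N+](=O)[O-])[CH2:8][O:6]1.C[C:5]([OH:4])=[O:10]`. The pair shown is made of two reactions of a single class: from left to right as drawn, an epoxidation of an alkene by a peracid (the Prilezhaev reaction) each time.

One change between the two: of the two methyl groups on C1 in the methyl member, one is a nitro group in the nitro member. Left-hand side of the methyl member: the alkene, with C1 doubly bonded to C8, plus peracetic acid, whose chain runs C5, O10, O6, H6, with O4 doubly bonded to C5. Left-hand side of the nitro member: the nitro-bearing alkene, with the same C1 and C8, plus the same peracid. Right-hand side in both: an epoxide, a three-membered ring of two carbons and one oxygen, plus acetic acid. The bond changes are the same for both members. C8-O6 and C1-O6 form, closing the ring, and H6-O4 forms. O6-H6 and O6-O10 break. C8-C1 drops to a single bond, C5-O4 drops to a single bond, and O10-C5 rises to a double bond. Note to self: the changed group stands on C1 on each side, directly on an atom whose bonds change: a carbon of the double bond on the left, a ring carbon on the right.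

Gas phase and electronic energy are common to the four reaction energies; for both members the reaction energy is taken between the separate, relaxed molecules of the two sides, right-hand side less left-hand side; two reaction energies within 1.0 kcal/mol of each other are too close to call; otherwise the more negative one is named as the lower; the same structures, those optimised at B3LYP-D3(BJ)/def2-SVP, are used at both levels. At M06-2X/def2-TZVP the methyl member shows a reaction energy of -54.2 kcal/mol, the nitro member one of -52.6 kcal/mol: the methyl member is lower in reaction energy by 1.6 kcal/mol. At ωB97M-V/def2-TZVP the reaction energy of the methyl member is -51.0 kcal/mol and that of the nitro member -49.4 kcal/mol: the methyl member is lower in reaction energy by 1.6 kcal/mol. The difference, the nitro member's reaction energy less the methyl member's, is itself a reaction energy: that of a formal exchange, the nitro member's reaction run forwards and the methyl member's run backwards. Putting ωB97M-V/def2-TZVP in place of M06-2X/def2-TZVP shifts the methyl member's reaction energy by +3.2 kcal/mol and the nitro member's by +3.2 kcal/mol; the difference is +1.6 kcal/mol both times: unchanged to the tenth. From 412 reactions of this class 570 pairs were formed and counted: a reaction energy shifts by 3.1 kcal/mol in the median, a difference by 0.1 kcal/mol (sizes only); eight in ten differences change by 0.4 kcal/mol at most; of 315 pairs with a lower member at M06-2X/def2-TZVP, that member is still the lower at ωB97M-V/def2-TZVP in 292, the other one in none, and the call is too close in 23; this pair was itself counted. Looking ahead to the next pair of this class, the difference at M06-2X/def2-TZVP serves as the estimate at ωB97M-V/def2-TZVP, to within 0.4 kcal/mol eight times out of ten; of the 315 ranked pairs the ranking survives in 292; one reaction energy alone shifts by 3.1 kcal/mol in the median, at least double the 0.1 kcal/mol of a difference; what is measured is the change of level, not the error of either level. In this pair the difference is the same to the tenth at both settings, within the rule's 0.4 kcal/mol; at M06-2X/def2-TZVP as at ωB97M-V/def2-TZVP, the lower reaction energy belongs to the methyl member.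

How often such an estimate holds was counted on some computed cases of the class; for further cases it may hold less often.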